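In `CC(C)/[CH:1]=[S+:6]/[O-:4].C[C:9]#[C:8]c1ncco1>>CC(C)[C@@H:1]1[S:6][O:4][C:8](c2ncco2)=[C:9]1C` the bonds that have to be made are C1-C9 and O4-C8, while C1-S6 drops to a single bond and C9-C8, a triple bond in the alkyne, becomes a double bond. As drawn, from left to right, this step is a 1,3-dipolar cycloaddition of a sulfine (a thiocarbonyl oxide) to an alkyne. This sulfine has two forms, and this step starts from the one with the larger group on carbon across from the oxygen; its barrier and reaction energy count from that form alone. The sulfine has a formal positive charge on S6 and a formal negative charge on O4, and its carbon, C1, bears an isopropyl group and one hydrogen. In the alkyne, C9 bears a methyl group and C8 an oxazole ring, joined through the ring carbon that lies between its nitrogen and its oxygen. C1-C9 links the sulfine carbon to the methyl-bearing alkyne carbon, and O4-C8 links the sulfine oxygen to the oxazole-bearing one. The product contains a new five-membered ring of C1, S6, O4, C8 and C9, with the C9-C8 double bond inside it. C1 is a stereocentre there, with the isopropyl group, hydrogen, S6 and C9 as its four substituents; C8 bears O4 and the oxazole ring, and C9 the methyl group. Geometries from B3LYP-D3(BJ)/def2-SVP; on them electronic energies in the gas phase, barriers from the complex of the two partners. Between B3LYP/def2-SVP and B3LYP-D3(BJ)/def2-SVP this step's barrier moves by -1.2 kcal/mol: from 21.8 kcal/mol to 20.6 kcal/mol. The class's own record, 50 steps computed alike: a median move of -2.9 kcal/mol, eight of ten from -4.0 kcal/mol to -1.4 kcal/mol: this step lies over the upper end of that span. For a next step computed alike expect the barrier at B3LYP-D3(BJ)/def2-SVP within 1.5 kcal/mol of its barrier at B3LYP/def2-SVP plus the class's median: the sum lay that near in eight of ten or more of the steps counted. With nothing added this step's barriers at B3LYP/def2-SVP and at B3LYP-D3(BJ)/def2-SVP lie 1.2 kcal/mol apart; the sum with the median, 18.9 kcal/mol, is 1.7 kcal/mol off, outside the allowance; on this step the median added makes the miss larger, not smaller. This step belongs to the 50 steps counted.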